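`C[N:7]=[N+:3]=[N-:5].COC(=O)[C:9](OC(C)=O)=[CH2:1]`

Two bonds have to be made here, N7-C9 and N5-C1, and the drawn structures show nothing that breaks outright. The partners are methyl azide, `C[N:7]=[N+:3]=[N-:5]`, and an alkene, `COC(=O)[C:9](OC(C)=O)=[CH2:1]`. N7 is the azide nitrogen that carries the methyl group, N5 is the free end of the azide, and N3 sits between them. On the alkene, C9 carries both the methyl ester group and the acetoxy group, while C1 is the plain methylene end. When the two new bonds close, C9-C1 drops to a single bond, N7-N3 drops to a single bond as well, and the outcome is a ring of three nitrogens and two carbons, `COC(=O)[C@:9]1(OC(C)=O)[N:7](C)[N:3]=[N:5][CH2:1]1`. In that product C9 is a fully substituted carbon next to the methylated nitrogen.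

At the saddle point the reacting atoms N7, N3, N5, C1 and C9 form a ring of five atoms, and the carbonyl group of the methyl ester lies s-trans to the reacting C9-C1 double bond. The saddle point and the minima on both sides of it were optimised at B3LYP-D3(BJ)/def2-SVP in the gas phase; every other level named below is a single point on those structures.

For somebody planning around a number like this, the open questions are practical ones. How high is the barrier of this ring closure? And how far does the number depend on the level that is quoted with it?

A convention is needed at this point: unless something else is named, an energy here is an electronic energy at B3LYP-D3(BJ)/def2-SVP in the gas phase, and a barrier is counted from the separated molecules.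

The shifts come ahead of the barriers, starting with the levels nearest in name to that of the geometry. With the other small basis set, going from B3LYP-D3(BJ)/def2-SVP to B3LYP-D3(BJ)/6-31G(d)//B3LYP-D3(BJ)/def2-SVP, in electronic energy in the gas phase, moves the barrier, counted from the separated molecules, by 0.8 kcal/mol, which counts as about the same. Without the dispersion term in the name, going from B3LYP-D3(BJ)/def2-SVP to B3LYP/6-31G(d)//B3LYP-D3(BJ)/def2-SVP, in electronic energy in the gas phase, raises the barrier, counted from the separated molecules, by 6.8 kcal/mol. With the triple-zeta basis set, going from B3LYP-D3(BJ)/def2-SVP to B3LYP-D3(BJ)/def2-TZVP//B3LYP-D3(BJ)/def2-SVP, in electronic energy in the gas phase, raises the barrier, counted from the separated molecules, by 4.9 kcal/mol. Two levels of another family remain. For one of them, going from B3LYP-D3(BJ)/def2-SVP to ωB97X-D/def2-TZVP//B3LYP-D3(BJ)/def2-SVP, in electronic energy in the gas phase, raises the barrier, counted from the separated molecules, by 8.9 kcal/mol. For its relative, going from B3LYP-D3(BJ)/def2-SVP to ωB97M-V/def2-TZVP//B3LYP-D3(BJ)/def2-SVP, in electronic energy in the gas phase, raises the barrier, counted from the separated molecules, by 5.9 kcal/mol.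

Now the barriers themselves, as a reader meets them in a paper, each tied to its level: the barrier in electronic energy above the separated molecules in the gas phase, always with the saddle point and the minima on both sides as optimised at B3LYP-D3(BJ)/def2-SVP, comes to 10.8 kcal/mol at B3LYP-D3(BJ)/def2-SVP, 17.6 kcal/mol at B3LYP/6-31G(d), 10.0 kcal/mol at B3LYP-D3(BJ)/6-31G(d), 15.7 kcal/mol at B3LYP-D3(BJ)/def2-TZVP, 16.7 kcal/mol at ωB97M-V/def2-TZVP and 19.7 kcal/mol at ωB97X-D/def2-TZVP.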